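Problem. Ethane and an amidine-type partner that carries a dimethylhydrazine end exchange groups: `C[CH3:6].[H]/N=[CH:8]\[NH:2]N(C)C>>CN(C)[NH2:2].[H]/N=[CH:8]\[CH2:6]C`. How high is the barrier, and which of the two new bonds, N2-H6 or C6-C8, is further along at the transition state? On the convention for the answer: the level is B3LYP-D3/TZVP in the gas phase and the energies are given in electronic energy, unless something else is named; a barrier is counted from the separate reactants, each as the data set optimised it on its own. Bond orders and charges are ours, at B3LYP-D3(BJ)/def2-SVP on the geometries of the RGD1 data set; the energies are that set's own, at B3LYP-D3/TZVP; the set assigned the saddle point to this reaction with a trained classifier, and it reports no path followed from it at a DFT level.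

Solution. Read the drawn structures to begin with. In `C[CH3:6]` the carbon C6 holds H6. In `[H]/N=[CH:8]\[NH:2]N(C)C` the imine carbon C8 is bonded to N2, and N2 bears one hydrogen and the dimethylamino nitrogen. In the products, `CN(C)[NH2:2]` has the former H6 on N2, and `[H]/N=[CH:8]\[CH2:6]C` has the ethyl carbon C6 on C8. So four bonds change. C6-H6 breaks and C8-N2 breaks. C6-C8 forms and N2-H6 forms. The imine double bond and the nitrogen-nitrogen bond are drawn the same on both sides. The four reacting atoms C6, H6, N2 and C8 close a ring of four atoms at the saddle point.

What do the four contacts look like in that ring? The calculation gives 2.23 Å for C6-C8 and 1.12 Å for N2-H6 and 1.68 Å for C6-H6 and 1.61 Å for C8-N2 at the transition state.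

How much bonding sits in each contact? A note on definitions for my later self: the charges are IAO charges and the bond orders are of Wiberg's kind, in the IAO basis, at B3LYP-D3(BJ)/def2-SVP on the data set's geometries. For the two new bonds, the bond order of N2-H6 at the transition state, 0.61, is larger than that of C6-C8, 0.35. For the two old bonds, the bond order of C8-N2 at the transition state, 0.75, is larger than that of C6-H6, 0.20.

How far has each bond come, taken as its share of its own change between reactant and product? For the hydrogen side the calculation gives that N2-H6 has made 66% of its change in bond order at the transition state, and C6-H6 has made 79% of its change in bond order. For the two bonds at C8, C6-C8 has made 35% of its change in bond order, and C8-N2 has made 34% of its change in bond order. That brings up the second thing the problem asks: N2-H6 is further along than C6-C8 at the transition state. On the two bonds at C8 themselves, at the transition state, C6-C8 and C8-N2 are about equally far along.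

Where does the saddle point stand overall between the two sides? Averaged over the ring, the four forming and breaking bonds have made 54% of their change in bond order on average at the transition state, and this is a central transition state.

How is charge spread over the four ring atoms? The calculation puts C6 with a charge of -0.54 e at the transition state and H6 with a charge of 0.29 e. Beside them stand N2 with a charge of -0.21 e and C8 with a charge of 0.12 e.

Now the energies. How high is the climb? The calculation gives a barrier of 85.8 kcal/mol in electronic energy at B3LYP-D3/TZVP in the gas phase (above the separate reactants, each as the data set optimised it on its own). How do the two sides compare? The calculation gives a reaction energy of 8.2 kcal/mol in electronic energy at B3LYP-D3/TZVP in the gas phase (between the molecules of the two sides, each as the data set optimised it on its own). And the way back? For the back reaction the calculation gives a reverse barrier in electronic energy at B3LYP-D3/TZVP in the gas phase (above the separate products, each as the data set optimised it on its own) that comes to 77.5 kcal/mol.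

Answer: a barrier of 85.8 kcal/mol in electronic energy at B3LYP-D3/TZVP in the gas phase (above the separate reactants, each as the data set optimised it on its own); N2-H6 further along than C6-C8 at the transition state.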